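Exam question: in the step `C[C:4]#[N+:6][O-:1].C/[CH:5]=[N:9]/C>>C[C:4]1=[N:6][O:1][C@@H:5](C)[N:9]1C`, which bonds change, what does the transition state look like, and how high is the barrier?

Two bonds have to form, C4-N9 and O1-C5, and no bond breaks outright. C4-N6 is drawn triple on the left and double on the right, and N9-C5 drops to a single bond. As drawn, from left to right, this step is a 1,3-dipolar cycloaddition of a nitrile oxide to an imine. Partner A is `C[C:4]#[N+:6][O-:1]`, which bears O1, C4 and N6, and partner B is `C/[CH:5]=[N:9]/C`, which bears C5 and N9. C4 bears a methyl group, C5 bears a methyl group and a hydrogen, and N9 bears a methyl group. On the left, N6 carries a formal positive charge and O1 a formal negative charge, while the product `CC1=NO[C@@H](C)N1C` has no formal charges and holds a ring of five atoms.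

Where do the reacting atoms stand at the transition state? The optimised structure has C4-N9 at 2.02 Å and O1-C5 at 2.45 Å at the transition state. The finished ring has a C4-N9 distance of 1.39 Å at the product end of the path and an O1-C5 distance of 1.42 Å.

How far has each new bond come? The bond orders are of Wiberg's kind, in the IAO basis and the charges are IAO charges, at B3LYP-D3(BJ)/def2-SVP. The bond order of O1-C5 at the transition state, 0.17, is smaller than that of C4-N9, 0.33. C4-N9 has covered 30% of the way to its product bond order at the transition state, and O1-C5 has covered 18% of the way to its product bond order. Along the path O1-C5 lags behind C4-N9. At the saddle point, the bonds already in place stand at a bond order of 2.10 for C4-N6 at the transition state, a bond order of 1.70 for N9-C5 and a bond order of 1.34 for N6-O1. The two forming bonds have made 24% of their change in bond order on average. This is an early transition state. Along the path the bonds change in one stage, with a synchronicity of 0.74 at the transition state.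

Which partner gives up electrons? Partner B has given up 0.09 e of charge at the transition state, and partner A has taken up 0.09 e of charge at the transition state. On the orbital side, the gap from the HOMO of partner A to the LUMO of partner B at B3LYP-D3(BJ)/def2-SVP, 6.9 eV, is smaller than the gap from the HOMO of partner B to the LUMO of partner A at B3LYP-D3(BJ)/def2-SVP, 7.5 eV.

Now the height of the climb. Barriers are counted from the separated molecules; unless something else is named they are given in electronic energy, in the gas phase, at ωB97X-D/def2-TZVP//B3LYP-D3(BJ)/def2-SVP. The calculation gives a barrier of 13.8 kcal/mol in electronic energy above the separated molecules at ωB97X-D/def2-TZVP//B3LYP-D3(BJ)/def2-SVP in the gas phase.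

What does it cost to bend each partner into shape? The electronic distortion energy of partner B at B3LYP-D3(BJ)/def2-SVP in the gas phase, 2.6 kcal/mol, is smaller than that of partner A, 20.4 kcal/mol. The 20.4 kcal/mol of electronic energy to distort partner A, the 2.6 kcal/mol of electronic energy to distort partner B and the electronic interaction energy of -15.0 kcal/mol between them add up to the barrier of 8.0 kcal/mol in electronic energy above the separated molecules at B3LYP-D3(BJ)/def2-SVP in the gas phase.

Where does the step end? The answer is a reaction energy of -42.3 kcal/mol in electronic energy between the separate, relaxed molecules of the two sides at ωB97X-D/def2-TZVP//B3LYP-D3(BJ)/def2-SVP in the gas phase.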